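Which groups sit on the reacting atoms? In `C[C:7](C)=[S+:8][O-:4]`, C7 carries two methyl groups and is drawn with a double bond to S8. S8 bears a formal positive charge and is joined by a single bond to O4, which bears a formal negative charge. This molecule thus offers a chain of three atoms, C7, S8 and O4, with a carbon at one end and an oxygen at the other.

And the other molecule? In `COC(=O)[C:6](OC(C)=O)=[CH2:3]`, C6 carries an acetoxy group and a methyl ester group, and a double bond joins it to C3. C3 is a methylene end, with two hydrogens and no other group. The two carbons of the double bond are therefore unlike: both substituents stand on C6.

How do the two molecules join? The reaction as drawn is `C[C:7](C)=[S+:8][O-:4].COC(=O)[C:6](OC(C)=O)=[CH2:3]>>COC(=O)[C@:6]1(OC(C)=O)[C:7](C)(C)[S:8][O:4][CH2:3]1`. C7 meets C6, and O4 meets C3. Two bonds form, C7-C6 and O4-C3, both in the same step. C7-S8 drops to a single bond, and C6-C3 drops to a single bond.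

What does the product look like? In `COC(=O)[C@@:6]1(OC(C)=O)[CH2:3][O:4][S:8][C:7]1(C)C`, the atoms C6, C7, S8, O4 and C3 make up a five-membered ring, and the formal charges on S8 and O4 are gone. C7 keeps both methyl groups and C6 keeps the acetoxy and ester groups, so these two neighbouring ring carbons bear no hydrogen. C3 remains a methylene, now bonded to O4. C6 is a stereocentre as drawn.

What shape do the reacting atoms take on the way there? At the saddle point of the calculation they form a ring of five atoms, and that saddle point is exo, with the carbonyl group of the methyl ester s-trans to the C6-C3 double bond.

How high is this step?

Energies are electronic, at B3LYP-D3(BJ)/def2-SVP; the barrier is counted from the complex of the two partners; each number in a solvent rests on single points at the gas-phase geometries and is set against the gas phase; 0.5 kcal/mol or less counts as about the same. The calculation gives a barrier of 17.9 kcal/mol in the gas phase.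

For acetonitrile, the conductor-like model raises the barrier by 1.2 kcal/mol; SMD raises it by 0.7 kcal/mol. For toluene, the conductor-like model raises the barrier by 0.6 kcal/mol; SMD raises it by 0.3 kcal/mol: the second counts as about the same as in the gas phase. Acetonitrile leaves the barrier 0.6 kcal/mol above where toluene leaves it, both in the conductor-like model.

The charges are IAO charges. The labelled atoms are C7, S8 and O4 of the three-atom chain and C6 and C3 of the double bond, and at them C7-C6 and O4-C3 form and C7-S8 and C6-C3 drop to single bonds. The labelled atoms bear 0.67 e less charge, whatever its sign, at the transition state than at the reactant end of the path. Take 100 steps computed alike whose labelled atoms bear over 0.10 e less charge, signs aside, at the transition state: acetonitrile in the conductor-like model lowers the barrier in 31 of them, leaves it about the same in 36 and raises it in 33; this step is among the 33 with the higher barrier; in SMD acetonitrile raises this step's barrier. The def2-SVP basis is too small for the bonds of oxidised sulfur. This step's gas-phase barrier is better taken from ωB97M-V/def2-TZVP, which on the same geometries gives 26.1 kcal/mol.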